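`C[O:4][C:7][CH2:6]C1CCC1`

What sits on and next to the reacting atoms? C7 carries the methoxy group through O4 and bears no hydrogen. Its neighbour C6 carries the cyclobutyl group and two hydrogens, one of them H6. The cyclobutyl group is a four-membered ring of carbon. The reaction as drawn is `C[O:4][C:7][CH2:6]C1CCC1>>C[O:4]/[CH:7]=[CH:6]/C1CCC1`.

As drawn, from left to right, this step is a 1,2-shift of hydrogen in a singlet carbene.

What is each molecule? On the left, `C[O:4][C:7][CH2:6]C1CCC1` is the carbene, with C7 bound to O4 and C6 alone. On the right, `CO/C=C/C1CCC1` is an alkene with the methoxy group at one end of its double bond and the cyclobutyl group at the other, and each of the two alkene carbons bears one hydrogen.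

Which bonds change? The H6-C7 bond forms and the H6-C6 bond breaks, as H6 passes from C6 to C7. C6-C7 rises to a double bond.

Reaction energies are differences between the reactant and the product, each at its lowest located minimum; both levels are run on one set of geometries, from B3LYP-D3(BJ)/def2-SVP; electronic energies in the gas phase are used throughout. At M06-2X/def2-TZVP this step's reaction energy is -49.6 kcal/mol; at ωB97M-V/def2-TZVP it is -46.9 kcal/mol: the reaction energy shifts by +2.7 kcal/mol. In this class, with 117 steps counted, the median shift is +2.5 kcal/mol, with eight of ten between +1.8 kcal/mol and +3.1 kcal/mol; this step, one of those counted, lies inside that span. For a further step in this class, its reaction energy at M06-2X/def2-TZVP plus 2.5 kcal/mol stands for the one at ωB97M-V/def2-TZVP, usually to within 0.7 kcal/mol, that span's farthest reach from its median; such a margin covers the move from one level to the other and says nothing of the error left at the second. For this step the rule yields -49.6 kcal/mol plus 2.5 kcal/mol, that is -47.1 kcal/mol, against -46.9 kcal/mol at ωB97M-V/def2-TZVP, 0.2 kcal/mol away, inside the margin.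

How often such an estimate holds was counted on some computed cases of the class; for further cases it may hold less often.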